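`O=[S@@:3]1[CH2:8][CH:6]=[CH:4][CH2:5][O:1]1>>O=[S:3]=[O:1].[CH2:8]=[CH:6][CH:4]=[CH2:5]`

`CC(=O)[C:6]1=[CH:4][CH2:5][O:1][S@@:3](=O)[CH2:8]1>>CC(=O)[C:6]([CH:4]=[CH2:5])=[CH2:8].O=[S:3]=[O:1]`

One class holds both reactions shown: taken from left to right as drawn, either one is a retro-hetero-Diels-Alder loss of sulfur dioxide from a sultine to a diene.

The one change between the two structures sits on C6: the hydrogen member has a hydrogen there, and the acetyl member has an acetyl group. On the left-hand side of each reaction stands one molecule, a six-membered ring made up of S3, O1, C5, C4, C6 and C8. A second oxygen hangs on S3 outside the ring, and the ring's carbon-carbon double bond lies between C4 and C6. On the right-hand side stand two molecules: sulfur dioxide and an open-chain diene with the carbon sequence C8, C6, C4, C5. The changes are the same in both members. C8-S3 breaks, and C5-O1 breaks. C8-C6 rises to a double bond, and C4-C5 rises to a double bond. O1-S3 rises to a double bond. C6-C4 drops to a single bond. On the left-hand side, the acetyl group stands directly on C6, an atom whose bonds to C8 and C4 both change. C8, which carries the bond to S3, is next to C6. C5, which carries the bond to O1, is two atoms away. On the right-hand side, the acetyl group stands on C6 as an inner carbon of the diene, between C8 and C4.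

Gas phase and electronic energy are common to the four reaction energies; two reaction energies within 1.0 kcal/mol of each other are too close to call; otherwise the more negative one is named as the lower; the same structures, those optimised at B3LYP-D3(BJ)/def2-SVP, are used at both levels; right-hand side less left-hand side, taken between the separate, relaxed molecules of the two sides: that is either member's reaction energy.

At B3LYP-D3(BJ)/def2-SVP, 14.4 kcal/mol is computed as the reaction energy of the hydrogen member, 20.0 kcal/mol as that of the acetyl member; the hydrogen member's reaction energy is the lower of the two, by 5.6 kcal/mol.

The hydrogen member's reaction energy at B3LYP-D3(BJ)/def2-TZVP amounts to 4.3 kcal/mol, the acetyl member's to 9.9 kcal/mol; the hydrogen member's reaction energy is the lower of the two, by 5.6 kcal/mol.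

The acetyl member's reaction energy less the hydrogen member's equals the energy of an exchange on paper, in which the acetyl member's reaction runs forwards and the hydrogen member's backwards.

Putting B3LYP-D3(BJ)/def2-TZVP in place of B3LYP-D3(BJ)/def2-SVP shifts the hydrogen member's reaction energy by -10.1 kcal/mol and the acetyl member's by -10.1 kcal/mol: the difference stays at +5.6 kcal/mol, the same to the tenth.

In this class, where 240 pairs of 221 reactions are counted, the median sizes are 10.9 kcal/mol for the shift of a reaction energy and 0.2 kcal/mol for the change of a difference; in eight pairs out of ten the change stays at 0.6 kcal/mol or less; for the 132 pairs that can be ranked at B3LYP-D3(BJ)/def2-SVP, the ranking at B3LYP-D3(BJ)/def2-TZVP is the same in 117, reversed in none and too close to call in 15; this pair is part of that count.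

On a further pair from this class, take the difference at B3LYP-D3(BJ)/def2-TZVP to be its value at B3LYP-D3(BJ)/def2-SVP: within 0.6 kcal/mol of that value eight times out of ten; of the 132 ranked pairs the ranking survives in 117; one reaction energy alone shifts by 10.9 kcal/mol in the median, at least double the 0.2 kcal/mol of a difference; whether either level is right in itself, these counts do not say.

In this pair the difference is the same to the tenth at both settings, within the rule's 0.6 kcal/mol; and the hydrogen member keeps the lower reaction energy from B3LYP-D3(BJ)/def2-SVP to B3LYP-D3(BJ)/def2-TZVP.

How often such an estimate holds was counted on some computed cases of the class; for further cases it may hold less often.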